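Here is the step on the board, as drawn: `F[C@H:1]([CH:7]=[CH2:8])[CH2:9][C:5](F)=[CH2:3]>>F/[CH:1]=[CH:7]\[CH2:8][CH2:3][C:5](F)=[CH2:9]`.

The forecaster's opening thought was that six electrons would move around a cycle in one concerted event, with no charged intermediates along the way. As drawn, from left to right, this step is a Cope rearrangement.

Let us read the drawing slowly. We have a chain of six carbons, running C8, C7, C1, C9, C5, C3, with double bonds at its two ends, C8-C7 and C5-C3. One fluorine stands on C1 and one on C5. C1-C9 breaks and C8-C3 forms, and the ends of the chain are joined in the same step. C7-C1 and C9-C5 each rise to a double bond, while C8-C7 and C5-C3 each drop to a single bond. The six reacting atoms form a ring at the transition state, and that ring is a boat: they lie roughly as in the boat form of cyclohexane, not as in its chair form.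

What would somebody make of this with only the structures in hand? The forecaster reasoned that the two three-carbon halves would lie eclipsed above one another. It mistook their terminal carbons for the ones that repel each other, which in a boat are the central carbons C7 and C5, and thought that this repulsion should put the barrier above that of a chair.

Now the substituents. The fluorine on C1 sits on a carbon of the breaking bond. The forecaster reasoned that its lone pairs would donate into the developing allylic fragment and loosen C1-C9. It expected C1-C9 to be somewhat longer than C8-C3 at the transition state. The fluorine on C5 sits on the central carbon of the other three-carbon unit. The forecaster judged that this fluorine would do little to tighten the ring. It expected a slight electron withdrawal that would raise the energy of the delocalized ring a little. The forecaster reasoned that losing one vinylic-allylic pattern and gaining another should leave the reaction close to thermoneutral. It also reasoned that the two partial bonds should be of comparable extent, so a central transition state was expected. The forecaster concluded with one figure for the barrier and one length for each of the two bonds.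

Let us turn to the calculation and fix our terms for the energies: the level is ωB97M-V/def2-TZVP//B3LYP-D3(BJ)/def2-SVP in the gas phase, the energies are given in free energy (low modes after Grimme, 1 atm) and a barrier is counted from the reactant at its lowest located minimum, unless something else is named.

How high is the climb? The calculation gives a barrier that comes to 45.4 kcal/mol above the reactant at its lowest located minimum, in free energy (low modes after Grimme, 1 atm) at ωB97M-V/def2-TZVP//B3LYP-D3(BJ)/def2-SVP in the gas phase. The blind forecast of 42.0 kcal/mol for the barrier in free energy (low modes after Grimme, 1 atm) above the reactant at its lowest located minimum at ωB97M-V/def2-TZVP//B3LYP-D3(BJ)/def2-SVP in the gas phase lies 3.4 kcal/mol under the calculated value.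

The step as a whole comes with a 1.0 kcal/mol reaction energy between the reactant and the product, each at its lowest located minimum, in free energy (low modes after Grimme, 1 atm) at ωB97M-V/def2-TZVP//B3LYP-D3(BJ)/def2-SVP in the gas phase.

What do we find at the saddle point itself? It carries a single imaginary frequency of 532i cm-1. Of the stretching of the two forming and breaking bonds in the imaginary mode, C8-C3 makes up 48%. Along the path the bonds change in one stage.

Take the breaking bond, with C1-C9 at 1.54 Å at the reactant end of the path and C1-C9 at 2.15 Å at the transition state. The forecast of 2.25 Å for C1-C9 is 0.10 Å longer than the calculated value and counts as a hit.

For the new bond, the optimised structures have C8-C3 at 1.54 Å at the product end of the path and C8-C3 at 2.19 Å at the transition state. The forecast of 2.05 Å for C8-C3 is 0.14 Å shorter than the calculated value and counts as a hit.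

How far have the bonds come? A word on terms, so that we all mean the same thing: by bond order is meant the Wiberg bond order in the IAO basis, by charge the IAO charge, at B3LYP-D3(BJ)/def2-SVP.

At the saddle point we read a bond order of 0.41 for C8-C3 at the transition state and a bond order of 0.41 for C1-C9. The ring's other bonds come next, with a bond order of 1.41 for C7-C1 and a bond order of 1.42 for C9-C5. Beside them stand a bond order of 1.47 for C8-C7 and a bond order of 1.44 for C5-C3.

C8-C3 has made 41% of its change in bond order, and C1-C9 has made 57% of its change in bond order. On average the two forming and breaking bonds stand at 49% of their change in bond order, and the calculation adds a synchronicity of 0.84 at the transition state.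

On the look of the saddle point, the blind forecast that the transition state would be central holds: this is a central transition state.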